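Which groups sit on the reacting atoms? The reaction as drawn is `CN(C)C(=O)c1ccc([N:9]2[CH2:4][C:8]2(C#N)C#N)cc1>>CN(C)C(=O)c1ccc([N+:9](=[CH2:4])[C-:8](C#N)C#N)cc1`.

The reactant holds a three-membered ring of one nitrogen and two carbons. N9 is the ring nitrogen, and it carries an aryl ring with the dimethylamide group at the para position. C4 is a methylene carbon with its two hydrogens. C8 carries two cyano groups and no hydrogen. The three corners of the ring therefore differ from one another: one nitrogen with its aryl ring, one bare methylene, one carbon with two cyano groups.

Which bond goes? On the right of the arrow, C4 and C8 have no bond between them, so C8-C4 breaks. The ring is gone, and its three atoms now form an open chain, C4, N9, C8, with N9 in the middle. No new connection appears between atoms that were apart.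

What becomes of the chain? N9-C4 rises to a double bond, and N9 bears a formal plus charge. C8 bears a formal minus charge and keeps both cyano groups. The two formal charges stand on neighbouring atoms, and the molecule as a whole stays neutral.

Which parts stay as they are? The aryl ring, the dimethylamide group and the two cyano groups appear unchanged on both sides of the arrow, and each stays on the atom that held it.

How high is the pass between the two drawings?

No structure was relaxed in a solvent: each number there rests on single points at the gas-phase geometries and is set against the gas phase; energies are electronic, at B3LYP-D3(BJ)/def2-SVP, the barrier counted from the minimum at the reactant end of the path; 0.5 kcal/mol or less counts as about the same.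

Opening the ring takes, in the calculation, a barrier of 24.7 kcal/mol in the gas phase.

Acetonitrile lowers the barrier by 2.2 kcal/mol in the conductor-like model and lowers it by 2.0 kcal/mol in SMD.

Toluene lowers the barrier by 1.0 kcal/mol in the conductor-like model and lowers it by 1.3 kcal/mol in SMD.

Of the two solvents in the conductor-like model, acetonitrile gives the lower barrier, by 1.2 kcal/mol.

What happens at the reacting atoms themselves?

The charges are IAO charges.

The labelled atoms are N9, the nitrogen, C4, the methylene carbon, and C8, the carbon with the two cyano groups; at them C8-C4 breaks and N9-C4 rises to a double bond.

At the transition state the labelled atoms bear 0.14 e less charge, signs aside, than at the reactant end of the path.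

Take 100 steps computed alike whose labelled atoms bear over 0.10 e less charge, signs aside, at the transition state: acetonitrile in the conductor-like model lowers the barrier in 30 of them, leaves it about the same in 35 and raises it in 35; this step is among the 30 with the lower barrier; in SMD acetonitrile lowers this step's barrier. With the geometries unchanged, a better level, ωB97M-V/def2-TZVP, gives this step a gas-phase barrier of 32.9 kcal/mol.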